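Let us look at what stands on the board: `C[N:3]([CH2:9][CH:8]=[CH2:1])[C:5](Oc1ccccc1)=[CH2:4]>>C/[N:3]=[C:5](/Oc1ccccc1)[CH2:4][CH2:1][CH:8]=[CH2:9]`. On the left, N3 carries a methyl group and an allyl chain that runs from C9 through C8 to the terminal methylene C1. Next to N3 sits C5, which carries a phenoxy group and a double bond to the methylene C4. So the nitrogen and the phenoxy oxygen both stand on C5 or beside the reacting atoms, and neither the methyl group nor the phenyl ring takes part in a bond that changes.

Now we read across to the right. C4-C1 forms and N3-C9 breaks. C5-N3 rises to a double bond and C9-C8 rises to a double bond, while C4-C5 and C8-C1 each drop to a single bond. The chain now hangs from C5 through C4, and its terminal methylene is C9.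

The step drawn here, read from left to right, is a Claisen-type [3,3]-sigmatropic rearrangement of an allyl vinyl or allyl aryl ether, sulfide or amine. At the saddle point, the calculation has C4, C5, N3, C9, C8 and C1 in a ring of six atoms, a chair.

How high is that saddle point? Which number do we call the barrier, when one and the same saddle point can be quoted as several? How far does that number move with the level?

For a start, what follows is electronic energy at ωB97M-V/def2-TZVP on geometries from B3LYP-D3(BJ)/def2-SVP in the gas phase, with each barrier counted from the reactant at its lowest located minimum, wherever nothing else is named. On that footing, the calculation gives a 36.0 kcal/mol barrier at ωB97M-V/def2-TZVP//B3LYP-D3(BJ)/def2-SVP in the gas phase, in electronic energy, above the reactant at its lowest located minimum.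

Now we keep the structures as they are and change only the way the energy is calculated. Level after level on the same structures (the saddle point and the minima on both sides, from B3LYP-D3(BJ)/def2-SVP), the barrier in electronic energy above the reactant at its lowest located minimum in the gas phase reads 31.9 kcal/mol at B3LYP-D3(BJ)/def2-SVP, 35.6 kcal/mol at M06-2X/def2-TZVP, 32.8 kcal/mol at PBE0-D3(BJ)/def2-TZVP, 37.5 kcal/mol at ωB97X-D/def2-TZVP and 36.0 kcal/mol at ωB97M-V/def2-TZVP. Next we set three of these values, one at a time, against the level that produced the geometries. For the opening pair, in electronic energy in the gas phase, the change from B3LYP-D3(BJ)/def2-SVP to M06-2X/def2-TZVP//B3LYP-D3(BJ)/def2-SVP raises the barrier, counted from the reactant at its lowest located minimum, by 3.7 kcal/mol. For the next pair, in electronic energy in the gas phase, the change from B3LYP-D3(BJ)/def2-SVP to PBE0-D3(BJ)/def2-TZVP//B3LYP-D3(BJ)/def2-SVP moves the barrier, counted from the reactant at its lowest located minimum, by 0.9 kcal/mol: the two values count as about the same. For the third pair, in electronic energy in the gas phase, the change from B3LYP-D3(BJ)/def2-SVP to ωB97X-D/def2-TZVP//B3LYP-D3(BJ)/def2-SVP raises the barrier, counted from the reactant at its lowest located minimum, by 5.6 kcal/mol.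

Where does the step lead?

The step ends with a -11.6 kcal/mol reaction energy at B3LYP-D3(BJ)/def2-SVP in the gas phase, in electronic energy, between the minima at the two ends of the path. We also have a -12.6 kcal/mol reaction energy at ωB97M-V/def2-TZVP//B3LYP-D3(BJ)/def2-SVP in the gas phase, in electronic energy, between the minima at the two ends of the path.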